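In `C[N:3]=[N+:5]=[N-:1].O=[N+]([O-])c1cccc([C:8]#[CH:9])c1>>C[n:3]1[n:5][n:1][cH:9][c:8]1-c1cccc([N+](=O)[O-])c1`, a methyl group sits on N3 at one end of a chain of three nitrogens, with N5 in the middle and N1 at the other end. N5 carries a formal positive charge and N1 a formal negative one. On the alkyne, C8 bears a phenyl ring with a nitro group in the meta position, and C9 bears a hydrogen. C8 and C9 are joined by a triple bond. N3-C8 and N1-C9 are the two bonds that form. The product holds a five-membered ring of three nitrogens and two carbons, and its methyl group and aryl ring stand on neighbouring ring atoms.

As drawn, from left to right, this step is a 1,3-dipolar cycloaddition of an azide to an alkyne.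

From these structures the forecaster reasoned that the nitro group would pull electron density out of the alkyne through the ring, and that this should lower the barrier somewhat. It expected N1 to attack a site that would be easier to reach but electronically less favoured, and it concluded that these effects would partly offset. For the reaction energy, the forecaster reasoned that the new sigma bonds and the closing ring would outweigh the pi bonds lost. It expected conjugation of the aryl group with the ring to add to the energy released.

The setting, unless another is named: electronic energy, ωB97M-V/def2-TZVP//B3LYP-D3(BJ)/def2-SVP, the gas phase, with a barrier measured from the separated molecules.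

The calculation arrives at a barrier of 18.6 kcal/mol above the separated molecules, in electronic energy at ωB97M-V/def2-TZVP//B3LYP-D3(BJ)/def2-SVP in the gas phase. On the height of the saddle point, the blind forecast of 24.0 kcal/mol for the barrier in electronic energy above the separated molecules at ωB97M-V/def2-TZVP//B3LYP-D3(BJ)/def2-SVP in the gas phase proved 5.4 kcal/mol too high.

That height is one of several numbers for the same saddle point. Across other levels, with the saddle point and the minima on both sides kept as optimised at B3LYP-D3(BJ)/def2-SVP, the barrier in electronic energy above the separated molecules in the gas phase comes to 13.0 kcal/mol at B3LYP-D3(BJ)/def2-SVP, 18.4 kcal/mol at B3LYP/6-31G(d), 16.6 kcal/mol at M06-2X/6-31G(d), 15.8 kcal/mol at PBE0-D3(BJ)/def2-TZVP and 18.6 kcal/mol at ωB97M-V/def2-TZVP. Each entry can also be read as a shift from the entry that opens the list. Take one comparison: going from B3LYP-D3(BJ)/def2-SVP to B3LYP/6-31G(d)//B3LYP-D3(BJ)/def2-SVP, in electronic energy in the gas phase, raises the barrier, counted from the separated molecules, by 5.4 kcal/mol. In another, going from B3LYP-D3(BJ)/def2-SVP to M06-2X/6-31G(d)//B3LYP-D3(BJ)/def2-SVP, in electronic energy in the gas phase, raises the barrier, counted from the separated molecules, by 3.6 kcal/mol. In a third, going from B3LYP-D3(BJ)/def2-SVP to PBE0-D3(BJ)/def2-TZVP//B3LYP-D3(BJ)/def2-SVP, in electronic energy in the gas phase, raises the barrier, counted from the separated molecules, by 2.8 kcal/mol.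

The remaining comparison changes the medium, through two continuum treatments of each of two solvents. For one solvent, the barrier, counted from the separated molecules, rises by 2.1 kcal/mol on the way from the gas phase into a conductor-like polarizable continuum model of acetonitrile, at B3LYP-D3(BJ)/def2-SVP, in electronic energy, and the barrier, counted from the separated molecules, rises by 1.2 kcal/mol on the way from the gas phase into the SMD (solvation model based on density) continuum model of acetonitrile, at B3LYP-D3(BJ)/def2-SVP, in electronic energy. For the other, the barrier, counted from the separated molecules, rises by 1.3 kcal/mol on the way from the gas phase into a conductor-like polarizable continuum model of toluene, at B3LYP-D3(BJ)/def2-SVP, in electronic energy, and the barrier, counted from the separated molecules, moves by 0.1 kcal/mol on the way from the gas phase into the SMD (solvation model based on density) continuum model of toluene, at B3LYP-D3(BJ)/def2-SVP, in electronic energy: the two values count as about the same.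

The step leads on to the ring. The path closes with a -67.5 kcal/mol reaction energy between the minima at the two ends of the path, in electronic energy at B3LYP-D3(BJ)/def2-SVP in the gas phase. The calculation then gives a -69.5 kcal/mol reaction energy between the minima at the two ends of the path, in electronic energy at ωB97M-V/def2-TZVP//B3LYP-D3(BJ)/def2-SVP in the gas phase. The separated species show a -74.5 kcal/mol reaction energy between the separate, relaxed molecules of the two sides, in electronic energy at ωB97M-V/def2-TZVP//B3LYP-D3(BJ)/def2-SVP in the gas phase. The blind forecast of -60.0 kcal/mol for the reaction energy in electronic energy between the separate, relaxed molecules of the two sides at ωB97M-V/def2-TZVP//B3LYP-D3(BJ)/def2-SVP in the gas phase proved 14.5 kcal/mol too high.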